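`C/[C:6](C1CCCC1)=[S+:4]\[O-:3].FC(F)(F)[C:9]#[CH:7]`

Question: how high is the barrier of the step below, and how far does that number differ from one level of theory to the next when the geometries stay the same?

C6 carries a methyl group and a cyclopentyl ring and stands in a double bond to S4, and S4 in turn carries O3; the formal charges are plus on S4 and minus on O3. In the other molecule a triple bond joins C9 and C7, C9 carries the trifluoromethyl group, and C7 carries a hydrogen. The reaction as drawn is `C/[C:6](C1CCCC1)=[S+:4]\[O-:3].FC(F)(F)[C:9]#[CH:7]>>C[C@:6]1(C2CCCC2)[S:4][O:3][CH:7]=[C:9]1C(F)(F)F`.

As drawn, from left to right, this step is a 1,3-dipolar cycloaddition of a sulfine (a thiocarbonyl oxide) to an alkyne.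

Reading the two sides, C6-C9 and O3-C7 are the two bonds that form. C6-S4 drops to a single bond, and C9-C7 drops to a double bond. C6, S4, O3, C7 and C9 make up the ring of the product, a ring of five atoms as drawn. At the saddle point the reacting atoms form a ring of five atoms.

The saddle point and the minima on both sides were optimised at B3LYP-D3(BJ)/def2-SVP, and every other level in this answer is a single point on those geometries. Two questions are open at the level of the optimisation: how high is the barrier, and how much energy separates the two sides?

Energies are given in electronic energy at B3LYP-D3(BJ)/def2-SVP in the gas phase, unless something else is named, and a barrier is counted from the separated molecules. The calculation gives a barrier of 6.2 kcal/mol in electronic energy above the separated molecules at B3LYP-D3(BJ)/def2-SVP in the gas phase. For the whole step it has a reaction energy of -71.9 kcal/mol in electronic energy between the separate, relaxed molecules of the two sides at B3LYP-D3(BJ)/def2-SVP in the gas phase.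

Now the basis set of the optimisation stays and the functional is replaced. What do the single points give for the same saddle point? One of them yields a barrier of 6.3 kcal/mol in electronic energy above the separated molecules at PBE0-D3(BJ)/def2-SVP//B3LYP-D3(BJ)/def2-SVP in the gas phase. With it comes a reaction energy of -78.8 kcal/mol in electronic energy between the separate, relaxed molecules of the two sides at PBE0-D3(BJ)/def2-SVP//B3LYP-D3(BJ)/def2-SVP in the gas phase. In electronic energy in the gas phase, the change from B3LYP-D3(BJ)/def2-SVP to PBE0-D3(BJ)/def2-SVP//B3LYP-D3(BJ)/def2-SVP moves the barrier, counted from the separated molecules, by 0.2 kcal/mol, which counts as about the same.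

A second replacement of the functional follows, and the same two numbers are asked for. On those geometries this replacement yields a barrier of 11.0 kcal/mol in electronic energy above the separated molecules at ωB97X-D/def2-SVP//B3LYP-D3(BJ)/def2-SVP in the gas phase. The two sides are separated by a reaction energy of -76.6 kcal/mol in electronic energy between the separate, relaxed molecules of the two sides at ωB97X-D/def2-SVP//B3LYP-D3(BJ)/def2-SVP in the gas phase. In electronic energy in the gas phase, the change from B3LYP-D3(BJ)/def2-SVP to ωB97X-D/def2-SVP//B3LYP-D3(BJ)/def2-SVP raises the barrier, counted from the separated molecules, by 4.8 kcal/mol.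

Next the functional of the optimisation stays and the basis set is replaced. How high is the barrier then? Here the calculation has a barrier of 16.1 kcal/mol in electronic energy above the separated molecules at B3LYP-D3(BJ)/def2-TZVP//B3LYP-D3(BJ)/def2-SVP in the gas phase. For the two sides there is a reaction energy of -51.1 kcal/mol in electronic energy between the separate, relaxed molecules of the two sides at B3LYP-D3(BJ)/def2-TZVP//B3LYP-D3(BJ)/def2-SVP in the gas phase. In electronic energy in the gas phase, the change from B3LYP-D3(BJ)/def2-SVP to B3LYP-D3(BJ)/def2-TZVP//B3LYP-D3(BJ)/def2-SVP raises the barrier, counted from the separated molecules, by 10.0 kcal/mol.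

One level remains, and it differs from the level of the optimisation in both functional and basis set. What does it give? On the same geometries it comes to a barrier of 17.2 kcal/mol in electronic energy above the separated molecules at ωB97M-V/def2-TZVP//B3LYP-D3(BJ)/def2-SVP in the gas phase. For the whole step it has a reaction energy of -59.2 kcal/mol in electronic energy between the separate, relaxed molecules of the two sides at ωB97M-V/def2-TZVP//B3LYP-D3(BJ)/def2-SVP in the gas phase. In electronic energy in the gas phase, the change from B3LYP-D3(BJ)/def2-SVP to ωB97M-V/def2-TZVP//B3LYP-D3(BJ)/def2-SVP raises the barrier, counted from the separated molecules, by 11.0 kcal/mol.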